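Question: follow the rearrangement `C[C@H]1[C@@H:3]([C:1]#[N:5])[C@H:6]1[CH3:8]>>C[C@H]1[CH:3]=[C:1]=[N:5][CH2:8][CH2:6]1` along its path and state where the transition state lies, in what order the bonds change and how high the barrier is.

Answer. The reacting atoms close a ring of six at the transition state: C3, C1, N5, C8, H8 and C6. In the reactant `C[C@H]1[C@@H:3]([C:1]#[N:5])[C@H:6]1[CH3:8]` C3 and C6 are neighbours in a cyclopropane ring. C3 carries the cyano group, made of C1 and N5, and C6 carries the methyl group C8, one hydrogen of which is the former H8. The product `C[C@H]1[CH:3]=[C:1]=[N:5][CH2:8][CH2:6]1` is a ring of six atoms that holds C3, C1, N5, C8 and C6. Four bonds are made or lost on the way. C6-C3 breaks, which opens the cyclopropane. C8-H8 breaks and C6-H8 forms, so H8 moves from the methyl carbon to its neighbour. C8-N5 forms, and this closes the new ring. In the drawn structures C1-N5 drops to a double bond and C3-C1 rises to a double bond.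

Three things are open. Where on the path does the transition state lie? Do the four bonds change together or one after the other? How high is the barrier?

Two conventions come in here: by bond order is meant the Wiberg bond order in the IAO basis, by charge the IAO charge. Also, what follows is electronic energy at B3LYP-D3(BJ)/def2-SVP in the gas phase wherever nothing else is named, with each barrier counted from the minimum at the reactant end of the path.

On the position of the saddle point, the transition state comes at 35% of the stretch of the path in which the bonds change. The climb to it is a barrier in electronic energy above the minimum at the reactant end of the path at B3LYP-D3(BJ)/def2-SVP in the gas phase that comes to 78.9 kcal/mol. A single-point energy on the same geometries yields a barrier in electronic energy above the minimum at the reactant end of the path at ωB97M-V/def2-TZVP//B3LYP-D3(BJ)/def2-SVP in the gas phase that comes to 83.8 kcal/mol.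

Beyond the saddle point the thing to look at is the place of H8 between C8 and C6, and the gap between C3 and C6 where the cyclopropane stood. In the calculation, 50% into the stretch of the path in which the bonds change, the electronic energy at B3LYP-D3(BJ)/def2-SVP in the gas phase stands at 66.8 kcal/mol above the minimum at the reactant end of the path; C6-H8 is 1.11 Å long (bond order 0.86), C8-N5 is 2.54 Å long (0.35), C8-H8 is 1.95 Å long (0.05), C6-C3 is 2.35 Å long (0.03).

What remains to ask about is the contact between the methylene carbon C8 and the nitrogen N5. How does this bond stand in the sequence relative to the opening of the small ring? For these two bonds, along the path C6-C3 changes before C8-N5. For the overall course, the path runs in two stages through a single transition state, with no minimum between them.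

The last thing to inspect is the distance from C8 to N5 close to the product end, beside the three bonds already looked at. There, 97% into the stretch of the path in which the bonds change, the electronic energy at B3LYP-D3(BJ)/def2-SVP in the gas phase stands at 46.5 kcal/mol above the minimum at the reactant end of the path; C6-H8 is 1.10 Å long (bond order 0.93), C8-N5 is 1.81 Å long (0.74), C8-H8 is 2.13 Å long (0.01), C6-C3 is 2.46 Å long (0.01).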